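`C[Si](C)(C)[N:5]=[N+:2]=[N-:3].C[C:9](C)=[CH2:6]>>C[Si](C)(C)[N:5]1[N:2]=[N:3][C:9](C)(C)[CH2:6]1`

`C[Si](C)(C)[N:5]=[N+:2]=[N-:3].C[C:9](C=O)=[CH2:6]>>C[Si](C)(C)[N:5]1[N:2]=[N:3][C@:9](C)(C=O)[CH2:6]1`

Read from left to right, both reactions drawn here are of one class: each is a 1,3-dipolar cycloaddition of an azide to an alkene.

The single change: where the methyl member has a second methyl group on C9, the formyl member has a formyl group, its carbon bonded directly to C9. C9 is itself a reacting atom, one that gains a bond. The azide partner is trimethylsilyl azide in both reactions: a chain of three nitrogens, N5, N2 and N3, with the trimethylsilyl group on N5, a formal plus charge on N2 and a formal minus charge on N3. The alkene is isobutene in the methyl member and methacrolein in the formyl member. In each alkene, C6 is the methylene end of the double bond and C9 is the substituted end. Two new bonds form, N5-C6 and N3-C9. N5-N2 drops to a single bond, and C6-C9 drops to a single bond. Nothing is drawn as breaking. Each product is a neutral triazoline, a ring of five atoms running N5, N2, N3, C9, C6, with a double bond between N2 and N3 and the trimethylsilyl group on N5. In the methyl member's product, C9 carries two methyl groups. In the formyl member's product, C9 carries one methyl group and the formyl group, and is drawn as a single stereocentre.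

The numbers compared are electronic energies at B3LYP-D3(BJ)/def2-SVP; two barriers that lie 1.0 kcal/mol or less apart count as too close to call; one set of geometries, from the gas phase, serves both media; either member's barrier starts from the separated molecules.

For the methyl member the barrier in the gas phase is 18.9 kcal/mol, for the formyl member it is 14.6 kcal/mol; the formyl member's is the lower by 4.3 kcal/mol.

The methyl member's barrier stands at 20.4 kcal/mol and the formyl member's at 16.3 kcal/mol in a conductor-like polarizable continuum model of acetonitrile: the two lie 4.1 kcal/mol apart, and the formyl member has the lower barrier.

The methyl member's barrier moves by +1.5 kcal/mol from the gas phase to the conductor-like model of acetonitrile, the formyl member's by +1.7 kcal/mol: the gap (the formyl member's barrier less the methyl member's) goes from -4.3 kcal/mol to -4.1 kcal/mol and so moves by 0.2 kcal/mol.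

Across 490 counted pairs of 505 reactions in this class, the sizes of the moves have these medians: 1.4 kcal/mol for a barrier, 0.5 kcal/mol for a gap; for eight of ten gaps the move is 1.1 kcal/mol or less; counted over the 278 pairs whose gap is called in the gas phase: the same order in the conductor-like model of acetonitrile in 228, the other order in none, too close to call in 50; the count takes in this pair too.

If a further pair of this class is in question, what the gap is in the gas phase serves as the estimate in the conductor-like model of acetonitrile, and eight of ten stay within 1.1 kcal/mol of that; against a gap's 0.5 kcal/mol, a barrier's own median move is 1.4 kcal/mol: twice as much or more; how true the continuum model is lies outside these numbers.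

Worked on this pair: a move of 0.2 kcal/mol, within the allowance of 1.1 kcal/mol; the pair's order holds: the formyl member has the lower barrier in the gas phase and in the conductor-like model of acetonitrile.

How often such an estimate holds was counted on some computed cases of the class; for further cases it may hold less often.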